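Look at `C[C:2](=O)[NH:6]C[CH:7]=[CH2:8]>>C[C:2](=O)[CH2:8][C@H:7]1C[NH:6]1`: which bonds between C2, N6, C7 and C8 have to be made and broken? The bonds that change in this step: a carbon-carbon bond forms, a carbon-nitrogen bond forms, a carbon-nitrogen bond breaks and a carbon-carbon double bond becomes a single bond; the members of its class, steps that start from one molecule, drawn from two public data sets and recomputed here, share this pattern. The class takes in which changing bonds share an atom and leaves out all else in a structure; in size the members go up to 10 non-hydrogen atoms. What is the starting molecule? You have a secondary amide of acetic acid with an allyl group on its nitrogen. C2 is the carbonyl carbon, and it carries its oxygen, a methyl group and N6. N6 bears one hydrogen and a methylene carbon, and that methylene links it to C7. C7 bears one hydrogen and is double-bonded to C8, the terminal carbon with its two hydrogens. Now put the labels to the changes: C2-C8 forms, N6-C7 forms, N6-C2 breaks, and C7-C8 drops to a single bond. What shape does the step take? At the saddle point the reacting atoms form a ring of four atoms. And what is new in the product? You get an aziridine, a three-membered ring of N6, C7 and the methylene carbon. N6 bears one hydrogen and two ring carbons. C7, a stereocentre as drawn, bears one hydrogen and C8, now a methylene that ties the ring to C2, the carbonyl carbon of a ketone.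

Barriers from the minimum at the reactant end of the path, in electronic energy, in the gas phase, on geometries optimised at B3LYP-D3(BJ)/def2-SVP. The barrier of this step: 73.4 kcal/mol at M06-2X/def2-TZVP; 73.0 kcal/mol at ωB97M-V/def2-TZVP; the move, -0.4 kcal/mol. The class's own record, 182 steps computed alike: a median move of -1.1 kcal/mol, eight of ten from -2.2 kcal/mol to -0.2 kcal/mol: this step lies inside that span. For a next step computed alike expect the barrier at ωB97M-V/def2-TZVP within 1.1 kcal/mol of its barrier at M06-2X/def2-TZVP plus the class's median: of the steps counted, eight of ten or more bear that out. Left as it stands, this step's 73.4 kcal/mol at M06-2X/def2-TZVP lies 0.4 kcal/mol from its barrier at ωB97M-V/def2-TZVP; the sum with the median, 72.3 kcal/mol, is 0.7 kcal/mol off, within the allowance; here the barrier at M06-2X/def2-TZVP taken as it is lies nearer than the sum. This step is one of the 182 steps counted.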